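On the left of `C[C:6](C)=[N+:5]=[N-:8].C[C:3]#[C:7]CO>>C[C:6]1(C)[N:5]=[N:8][C:7](CO)=[C:3]1C`, C6 carries two methyl groups and a double bond to N5, and N8 is the end nitrogen of the chain. In the alkyne, C3 carries a methyl group and C7 carries a hydroxymethyl group.

As drawn, from left to right, this step is a 1,3-dipolar cycloaddition of a diazo compound to an alkyne.

The two new bonds are C6-C3 and N8-C7, and they close a ring of five atoms: C6, N5, N8, C7 and C3. C3-C7 is drawn triple on the left and double on the right. C6-N5 is drawn double on the left and single on the right. Two methyl groups stay on C6 in the ring, and the hydroxymethyl group stays on C7.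

How high is the saddle point between these two sides? Unless something else is named, barriers are counted from the separated molecules and given in electronic energy, in the gas phase, at ωB97M-V/def2-TZVP//B3LYP-D3(BJ)/def2-SVP. The calculation finds a 13.2 kcal/mol barrier in electronic energy above the separated molecules at ωB97M-V/def2-TZVP//B3LYP-D3(BJ)/def2-SVP in the gas phase.

Is that one number the whole answer, or does the kind of energy change it? Next comes a 14.7 kcal/mol barrier in electronic energy with zero-point energy above the separated molecules at ωB97M-V/def2-TZVP//B3LYP-D3(BJ)/def2-SVP in the gas phase. The step then shows a 13.8 kcal/mol barrier in enthalpy above the separated molecules at ωB97M-V/def2-TZVP//B3LYP-D3(BJ)/def2-SVP in the gas phase. Beyond that stands a 28.5 kcal/mol barrier in free energy (harmonic, 1 atm) above the separated molecules at ωB97M-V/def2-TZVP//B3LYP-D3(BJ)/def2-SVP in the gas phase.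

What happens to the soft vibrations? The treatment of low modes after Grimme gives each vibration an entropy between that of a harmonic oscillator and that of a free rotor, closer to the rotor the softer the vibration, while zero-point energy and enthalpy stay harmonic. With that treatment, the step carries a 28.3 kcal/mol barrier in free energy (low modes after Grimme, 1 atm) above the separated molecules at ωB97M-V/def2-TZVP//B3LYP-D3(BJ)/def2-SVP in the gas phase. A change of standard state gives a 26.6 kcal/mol barrier in free energy (harmonic, 1 M) above the separated molecules at ωB97M-V/def2-TZVP//B3LYP-D3(BJ)/def2-SVP in the gas phase and, with the same treatment of low modes, a 26.4 kcal/mol barrier in free energy (low modes after Grimme, 1 M) above the separated molecules at ωB97M-V/def2-TZVP//B3LYP-D3(BJ)/def2-SVP in the gas phase.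

What does the level of theory do, with the geometries kept as they are? Level after level on the same structures (the saddle point and the minima on both sides, from B3LYP-D3(BJ)/def2-SVP), the barrier in electronic energy above the separated molecules in the gas phase reads 9.7 kcal/mol at B3LYP-D3(BJ)/def2-SVP, 11.6 kcal/mol at M06-2X/6-31G(d), 15.1 kcal/mol at M06-2X/def2-TZVP and 13.2 kcal/mol at ωB97M-V/def2-TZVP. Set against the geometry's own level, in electronic energy in the gas phase, the change from B3LYP-D3(BJ)/def2-SVP to M06-2X/6-31G(d)//B3LYP-D3(BJ)/def2-SVP raises the barrier, counted from the separated molecules, by 1.9 kcal/mol. In the same comparison, in electronic energy in the gas phase, the change from B3LYP-D3(BJ)/def2-SVP to M06-2X/def2-TZVP//B3LYP-D3(BJ)/def2-SVP raises the barrier, counted from the separated molecules, by 5.4 kcal/mol.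

And what does a continuum medium do? For acetonitrile, the barrier, counted from the separated molecules, rises by 1.9 kcal/mol on the way from the gas phase into a conductor-like polarizable continuum model of acetonitrile, at B3LYP-D3(BJ)/def2-SVP, in electronic energy. Beside it, the barrier, counted from the separated molecules, rises by 1.7 kcal/mol on the way from the gas phase into the SMD (solvation model based on density) continuum model of acetonitrile, at B3LYP-D3(BJ)/def2-SVP, in electronic energy. For toluene, the barrier, counted from the separated molecules, rises by 1.1 kcal/mol on the way from the gas phase into a conductor-like polarizable continuum model of toluene, at B3LYP-D3(BJ)/def2-SVP, in electronic energy. Beside it, the barrier, counted from the separated molecules, rises by 1.2 kcal/mol on the way from the gas phase into the SMD (solvation model based on density) continuum model of toluene, at B3LYP-D3(BJ)/def2-SVP, in electronic energy.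

Where does the step lead, once the ring stands? The step has a reaction energy of -48.7 kcal/mol in electronic energy between the minima at the two ends of the path at B3LYP-D3(BJ)/def2-SVP in the gas phase. The path has a reaction energy of -55.4 kcal/mol in electronic energy between the minima at the two ends of the path at ωB97M-V/def2-TZVP//B3LYP-D3(BJ)/def2-SVP in the gas phase.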